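What could the forecaster see, and what stayed out of its view? It had the structures and the list of bonds that change; it had no number from any calculation. The reactant `CC(C)(C)[C@H:1]1[CH:3]=[CH:4][CH2:7][C:2](=O)[O:9]1` is a six-membered lactone ring that carries a tert-butyl group. That group stands on C1, the carbon bonded to the ring oxygen O9. C2 is the carbonyl carbon of the lactone, C3 and C4 are joined by the ring's double bond, and C7 is the methylene between C4 and C2.

The step drawn here, read from left to right, is a retro-hetero-Diels-Alder loss of carbon dioxide from a 3,6-dihydro-2-pyranone to a diene.

Two bonds must break: C7-C2 and C1-O9. C7-C4 and C3-C1 rise to a double bond, C4-C3 drops to a single bond, and O9-C2 rises to a double bond in the departing carbon dioxide.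

What would somebody with only these drawings say about the breaking bonds? The forecaster reasoned that the tert-butyl group on C1 would stabilise that carbon as C1-O9 stretched and C1 took on partial positive character. The forecaster concluded that the oxygen side would run ahead. The forecaster thought that C7-C2 would lag because a carbon-carbon bond should be stronger and less polarizable than the carbon-oxygen bond. The forecaster expected a transition state with C1-O9 noticeably longer than C7-C2. The forecaster judged that the step would demand heating and that the tert-butyl group would lower the cost. The forecaster assumed that the transition state would be central in bond stretching.

To test any of this, one must know where the two bonds begin. The calculation has a C7-C2 distance of 1.52 Å at the reactant end of the path and a C1-O9 distance of 1.44 Å. And at the saddle point, how far has C7-C2 stretched? The optimised structure has a C7-C2 distance of 1.77 Å at the transition state. The forecast of 2.05 Å for C7-C2 was 0.28 Å too long. For C1-O9 the same structure has a C1-O9 distance of 2.25 Å: the forecast of 2.15 Å for C1-O9 was 0.10 Å too short, which counts as a hit.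

Is this structure a genuine saddle point? It has a single imaginary frequency of 442i cm-1. What moves in that mode? C7-C2 makes up 73% of the stretching of the two breaking bonds in the imaginary mode, and C1-O9 makes up 27% of the stretching of the two breaking bonds in the imaginary mode.

Distances are one measure, and a second one is needed. The charges are IAO charges and the bond orders are of Wiberg's kind, in the IAO basis, at B3LYP-D3(BJ)/def2-SVP. The bond order of C7-C2 at the transition state, 0.61, is larger than that of C1-O9, 0.24. Around the ring, the saddle point has a bond order of 1.30 for C7-C4 at the transition state, a bond order of 1.45 for C3-C1 and a bond order of 1.52 for O9-C2. The remaining ring bond shows a bond order of 1.44 for C4-C3.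

How far along is each breaking bond? C7-C2 has made 37% of its change in bond order, and C1-O9 has made 74% of its change in bond order. The two breaking bonds have made 55% of their change in bond order on average. The blind forecast that the transition state would be central holds: this is a central transition state. And how does the path run? The path runs in one stage, and along the path C7-C2 lags behind C1-O9.

That leaves the energy, and the convention has to be fixed at the outset. Unless something else is named, an energy here is an electronic energy at ωB97X-D/def2-SVP on geometries from B3LYP-D3(BJ)/def2-SVP in the gas phase, and a barrier is counted from the reactant at its lowest located minimum. What does the whole step cost? It comes with an 8.0 kcal/mol reaction energy in electronic energy between the separate, relaxed molecules of the two sides at ωB97X-D/def2-SVP//B3LYP-D3(BJ)/def2-SVP in the gas phase. And how high is the saddle point? Keeping the structures of the saddle point and of the minima on both sides as B3LYP-D3(BJ)/def2-SVP gave them, the barrier in electronic energy above the reactant at its lowest located minimum in the gas phase is 36.7 kcal/mol at B3LYP-D3(BJ)/def2-SVP, 43.9 kcal/mol at M06-2X/def2-TZVP, 42.7 kcal/mol at ωB97M-V/def2-TZVP, 41.3 kcal/mol at ωB97X-D/def2-TZVP and 44.5 kcal/mol at ωB97X-D/def2-SVP. The blind forecast of 39.0 kcal/mol for the barrier in electronic energy above the reactant at its lowest located minimum at ωB97X-D/def2-SVP//B3LYP-D3(BJ)/def2-SVP in the gas phase was 5.5 kcal/mol too low.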